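The question is which bonds change, and between which labelled atoms, in the reaction `COC(=O)[C:3]1=[CH:6][C@@H:5]2[C@@H](CC#N)C[C@H:7]1[O:1][C:9]2=O>>COC(=O)[C:3]1=[CH:7]C[C@H](CC#N)[CH:5]=[CH:6]1.O=[C:9]=[O:1]`. As drawn, from left to right, this step is a retro-Diels-Alder loss of carbon dioxide from the bicyclic adduct of a 2-pyrone and an alkene. Two bonds have to break, C5-C9 and C7-O1. What has to be made is double-bond order between atoms already joined: C5-C6 and C3-C7 each rise to a double bond, and O1-C9 rises to a double bond as well. C6-C3 drops to a single bond. The reactant is a bicyclic lactone. Its six-membered carbon ring runs from C3 through C6, C5, a ring carbon bearing the cyanomethyl group and a ring methylene carbon to C7, and C7 is bonded back to C3. The two-atom bridge of O1 and C9 spans C5 and C7, with O1 on C7 and C9 on C5. C9 is the carbonyl carbon of the lactone and bears a doubly bonded oxygen besides O1. C3 bears the methyl ester group and carries no hydrogen, whereas C5, C6 and C7 carry one hydrogen each. One product is carbon dioxide, made up of C9, O1 and the carbonyl oxygen, with both oxygens doubly bonded to C9. The other is a cyclohexadiene in which the double bonds C3-C7 and C5-C6 are linked through C6-C3. C3 is an inner carbon of this diene. The two ring atoms outside the diene are the methylene carbon, bonded to C7, and the cyanomethyl-bearing carbon, bonded to C5. Barriers are told in electronic energy, at B3LYP-D3(BJ)/def2-SVP; barriers are heights above the reactant at its lowest located minimum; the structures are the gas-phase ones throughout, and a solvent model is laid on them in single-point calculations. This step's barrier stands at 31.4 kcal/mol in the gas phase and at 30.9 kcal/mol in a conductor-like polarizable continuum model of acetonitrile; that makes a shift of -0.5 kcal/mol. With 400 steps of this class counted, the median of the shifts is -1.8 kcal/mol, and -2.4 kcal/mol to -0.8 kcal/mol is the span of eight in ten; this step is one of the counted; it lies above that span. For a further step that belongs to this class, the estimate of the barrier in the conductor-like model of acetonitrile is the value in the gas phase less 1.8 kcal/mol; that estimate has a margin of 1.0 kcal/mol, the span's greatest distance from the median; the margin speaks of the shift alone and leaves open whether the continuum model is right; the margin of this class is larger than half of its median shift (1.0 kcal/mol against 1.8 kcal/mol): in eight of ten counted steps the barrier shifts the same way, by -2.4 kcal/mol at one end and -0.8 kcal/mol at the other. Carried out on this step, the rule gives 31.4 kcal/mol less 1.8 kcal/mol, that is 29.6 kcal/mol; in the conductor-like model of acetonitrile the calculation finds 30.9 kcal/mol, and that leaves 1.3 kcal/mol, outside the margin; with nothing taken off the gap would be 0.5 kcal/mol: on this step the rule does worse than leaving the barrier as it is.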